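Student: how high is the barrier when methane adds across this dipole, and what does the transition state look like?

Let us start with what a forecaster had in hand, and what it lacked. It saw the drawn structures, the list of bonds that change, and the question. It saw no energy, no length and no bond order from any calculation. The whole step is `C/[N:7]=[NH+:4]/[C-:1](C)O.[CH4:6]>>C[NH:7][NH:4][C:1](C)(O)[CH3:6]`. To fix the names, partner A is `C/[N:7]=[NH+:4]/[C-:1](C)O`, which bears C1, N4 and N7, and partner B is `[CH4:6]`, which bears H6 and C6. As drawn, C1 carries a formal negative charge together with a hydroxyl and a methyl group, N4 carries the formal positive charge, and N7 is the methyl-bearing end of the nitrogen-nitrogen double bond. In this step C1-C6 forms, N7-H6 forms and C6-H6 breaks.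

Now the reasoning from the structures alone. The forecaster reasoned that methane is a nearly nonpolar partner with a strong bond to hydrogen that nothing activates. It thought that H6 would have to reach N7 with some protic character while C6 would have to attach to the anionic C1. In the forecaster's view the natural polarisation of methane should not help that pairing. The forecaster argued that the delocalisation over the three-atom unit of the dipole would have to be given up as well. The forecaster concluded that the barrier should exceed the values it thought usual for cycloadditions of dipoles with alkenes. On the look of the saddle point, the forecaster reasoned that an energy release in the step would pull the transition state toward the reactants, and that the required stretching of the methane bond would push it back. It therefore expected a central transition state, with the new carbon-carbon contact expected to be still long and H6 expected to be roughly midway between C6 and N7.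

Next comes what the calculation has for each of these items, beginning with the geometry. The optimised saddle point shows C1-C6 at 2.44 Å at the transition state, against C1-C6 at 1.54 Å at the product end of the path. For this carbon-carbon distance, the blind forecast of 2.20 Å for C1-C6 at the transition state came out 0.24 Å too short. The hydrogen in flight is found with N7-H6 at 1.24 Å and C6-H6 at 1.47 Å. The forecast of 1.40 Å for N7-H6 came out 0.16 Å too long.

How far has each bond come? A word on the measures is needed here: the bond orders are of Wiberg's kind, in the IAO basis and the charges are IAO charges, at B3LYP-D3(BJ)/def2-SVP. By that count, C1-C6 has made 29% of its change in bond order at the transition state, while N7-H6 has made 56% of its change in bond order and C6-H6 has made 57% of its change in bond order. In addition, on average the three forming and breaking bonds stand at 47% of their change in bond order. Regarding where the saddle point lies along the path, the blind forecast that the transition state would be central holds: the transition state is central.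

That leaves the height of the climb, and a convention has to be set down for it: barriers are counted from the separated molecules; unless something else is named they are given in electronic energy, in the gas phase, at ωB97M-V/def2-TZVP//B3LYP-D3(BJ)/def2-SVP. Two other functionals on the same geometries provide a 30.5 kcal/mol barrier in electronic energy above the separated molecules at B3LYP-D3(BJ)/def2-SVP in the gas phase and a 33.0 kcal/mol barrier in electronic energy above the separated molecules at M06-2X/def2-TZVP//B3LYP-D3(BJ)/def2-SVP in the gas phase. The reference value is a 32.1 kcal/mol barrier in electronic energy above the separated molecules at ωB97M-V/def2-TZVP//B3LYP-D3(BJ)/def2-SVP in the gas phase. Set against that number, the blind forecast of 48.0 kcal/mol for the barrier in electronic energy above the separated molecules at ωB97M-V/def2-TZVP//B3LYP-D3(BJ)/def2-SVP in the gas phase came out 15.9 kcal/mol too high.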